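`CCC/[C:2](C)=[S+:3]/[O-:9].c1cncc([C:1]#[CH:5])c1`

The first partner is built around C2, a carbon that carries a methyl group and a propyl group and has no hydrogen. C2 is joined by a double bond to S3. S3 bears a formal positive charge and also holds O9, which bears a formal negative charge. The three atoms C2, S3 and O9 therefore make a chain, with carbon at one end and oxygen at the other. The second partner is a pyridine ring with a carbon-carbon triple bond attached at a ring carbon one atom removed from the ring nitrogen. C1 is the end of the triple bond that stands on the ring, and C5 is the open end, with one hydrogen on it. The reaction as drawn is `CCC/[C:2](C)=[S+:3]/[O-:9].c1cncc([C:1]#[CH:5])c1>>CCC[C@@:2]1(C)[S:3][O:9][C:1](c2cccnc2)=[CH:5]1`.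

As drawn, from left to right, this step is a 1,3-dipolar cycloaddition of a sulfine (a thiocarbonyl oxide) to an alkyne.

The drawn product holds a five-membered ring. Two bonds form, C2-C5 and O9-C1. C2-S3 drops to a single bond. C5-C1, triple on the left, is drawn double on the right. The pyridine ring stays on C1 and the hydrogen stays on C5. In the drawn product C2 holds four different groups: the methyl group, the propyl group, S3 and C5. The formal charges on S3 and O9 are gone there.

Now to the path. What follows is electronic energy at B3LYP-D3(BJ)/def2-SVP in the gas phase wherever nothing else is named, with each barrier counted from the complex of the two partners. By bond order is meant the Wiberg bond order in the IAO basis.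

The pairs to watch are C2 with C5 and O9 with C1, the atoms of the two new bonds. 2% into the stretch of the path in which the bonds change, the electronic energy at B3LYP-D3(BJ)/def2-SVP in the gas phase stands at 14.4 kcal/mol above the complex of the two partners; C2-C5 is 2.52 Å long (bond order 0.07), O9-C1 is 2.69 Å long (0.04).

Where does the transition state lie? The transition state comes at 32% of the stretch of the path in which the bonds change. Judged by how far the bond changes have come, the transition state is early.

How high is that transition state? The calculation arrives at a barrier in electronic energy above the complex of the two partners at B3LYP-D3(BJ)/def2-SVP in the gas phase that comes to 22.3 kcal/mol. Beside it stands a barrier in electronic energy above the complex of the two partners at ωB97M-V/def2-TZVP//B3LYP-D3(BJ)/def2-SVP in the gas phase that comes to 30.0 kcal/mol.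

Do the two new bonds change together, or one after the other? Along the path C2-C5 changes before O9-C1. C2-C5 reaches half of its change at 36% of the stretch of the path in which the bonds change, and O9-C1 reaches half of its change at 65% of that stretch.

The same two bonds are the ones to read again, C2-C5 and O9-C1. 96% into the stretch of the path in which the bonds change, the electronic energy at B3LYP-D3(BJ)/def2-SVP in the gas phase stands at 28.6 kcal/mol below the complex of the two partners; C2-C5 is 1.56 Å long (bond order 0.97), O9-C1 is 1.49 Å long (0.94).

The point at 96% of that stretch is not the path's end: its energy stands 21.3 kcal/mol above the minimum at the product end of the path. The calculation gives a -49.9 kcal/mol reaction energy in electronic energy between the minima at the two ends of the path at B3LYP-D3(BJ)/def2-SVP in the gas phase. A basis as small as def2-SVP describes oxidised sulfur poorly. With the geometries unchanged, a better level, ωB97M-V/def2-TZVP, gives this step a reaction energy of -41.8 kcal/mol.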